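`C[C:9](C)=[N+:4]=[N-:8].COC[CH:6]=[C:1](C)C>>COC[C@H:6]1[N:8]=[N:4][C:9](C)(C)[C:1]1(C)C`

`C[C:9](C)=[N+:4]=[N-:8].C[C:1](C)=[CH:6]CC#N>>C[C:9]1(C)[N:4]=[N:8][C@@H:6](CC#N)[C:1]1(C)C`

Read from left to right, both reactions drawn here are of one class: each is a 1,3-dipolar cycloaddition of a diazo compound to an alkene.

One change separates the two structures: the group on C6, which is methoxymethyl in the methoxymethyl member and cyanomethyl in the cyanomethyl member. Both groups are joined to C6 through a methylene carbon; in the methoxymethyl member that carbon carries a methoxy oxygen, in the cyanomethyl member a cyano group. The diazo compound is the same molecule in both reactions: C9 carries two methyl groups and is bonded to N4, which has a formal plus charge, and the terminal atom N8 has a formal minus charge. The other reactant is an alkene with C1-C6 as its double bond: C1 carries two methyl groups, C6 carries one hydrogen and the varied group. Two bonds form: C9-C1 and N8-C6. C1-C6 drops to a single bond, and C9-N4 drops to a single bond. N4-N8 is drawn double on both sides. Nothing leaves, so each product holds every atom of its two reactants. The varied group stands directly on C6, an atom that gains a bond. Each product is an uncharged five-membered ring of C6, N8, N4, C9 and C1, in which C1 and C9 each keep their two methyl groups.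

Which barrier is the lower is said only for gaps over 1.0 kcal/mol; electronic energy and the gas phase apply to every barrier here; each structure is the one optimised at B3LYP-D3(BJ)/def2-SVP, whatever the level of its energy; for either member a barrier is the height above the separated molecules.

At B3LYP/def2-SVP one finds a barrier of 22.1 kcal/mol for the methoxymethyl member and of 23.3 kcal/mol for the cyanomethyl member; between the two lies a gap of 1.2 kcal/mol, the methoxymethyl member being the lower.

The methoxymethyl member's barrier stands at 10.7 kcal/mol and the cyanomethyl member's at 10.6 kcal/mol at B3LYP-D3(BJ)/def2-SVP: 0.1 kcal/mol apart, and so too close to call.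

The methoxymethyl member's barrier moves by -11.4 kcal/mol from B3LYP/def2-SVP to B3LYP-D3(BJ)/def2-SVP, the cyanomethyl member's by -12.7 kcal/mol; with its sign, as the cyanomethyl member's barrier less the methoxymethyl member's, the gap reads +1.2 kcal/mol and then -0.1 kcal/mol: a move of 1.3 kcal/mol.

Among 144 counted pairs that 164 reactions of the class form, a gap moves by 0.5 kcal/mol in the median where a barrier moves by 7.4 kcal/mol (sizes alone), and by 1.2 kcal/mol or less in eight pairs of ten; of the 122 pairs whose gap is called at B3LYP/def2-SVP, the order at B3LYP-D3(BJ)/def2-SVP is the same in 115, the reverse in none and too close to call in 7; the class's count takes in this pair too.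

As for a further pair of this class, the gap at B3LYP-D3(BJ)/def2-SVP is usually found within 1.2 kcal/mol of the gap at B3LYP/def2-SVP; a single barrier is another matter: its median move, 7.4 kcal/mol, is at least twice the gap's, 0.5 kcal/mol; the 1.2 kcal/mol comes from the spread of the gaps' moves and says nothing of the error of either level.

Worked on this pair: a move of 1.3 kcal/mol, beyond the allowance of 1.2 kcal/mol; and the order that is called at B3LYP/def2-SVP cannot be called at B3LYP-D3(BJ)/def2-SVP.

How often such an estimate holds was counted on some computed cases of the class; for further cases it may hold less often.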